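`Cl[C:2]#[N+:4][O-:3].CO[C:5]1=[CH:7]CCCC1`

Two bonds have to be made, C2-C5 and O3-C7, and two multiple bonds have to give up order, C2-N4 and C5-C7, in this reaction: `Cl[C:2]#[N+:4][O-:3].CO[C:5]1=[CH:7]CCCC1>>CO[C@:5]12CCCC[C@H:7]1[O:3][N:4]=[C:2]2Cl`.

The step drawn here, read from left to right, is a 1,3-dipolar cycloaddition of a nitrile oxide to an alkene.

One molecule, `[O-:3][N+:4]#[C:2]Cl`, is a short chain of four heavy atoms: a chlorine on C2, C2 triply bonded to N4, and N4 singly bonded to O3. As drawn, N4 carries a formal plus charge and O3 a formal minus charge. The other molecule, `CO[C:5]1=[CH:7]CCCC1`, is a six-membered carbon ring with one double bond, C5-C7. C5 bears a methoxy group and C7 bears one hydrogen. The remaining four ring atoms are methylene groups, and the drawn bond changes leave them untouched.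

The new bonds go to the two ends of the chain of C2, N4 and O3. C2 bonds to C5, the ring carbon with the methoxy group, and O3 bonds to C7, the ring carbon with the hydrogen. C2-N4 drops to a double bond and C5-C7 drops to a single bond. Every atom of both molecules ends up in the product.

In the product, a new ring closes through C2, N4, O3, C7 and C5, and it shares the C5-C7 bond with the carbon ring, so the two rings are fused. C2 keeps its chlorine, C5 keeps its methoxy group and C7 keeps its hydrogen, and the formal charges on N4 and O3 are gone. C5 and C7 are both drawn as stereocentres.

Electronic energies in the gas phase, barriers from the separated molecules; both levels on geometries from B3LYP-D3(BJ)/def2-SVP.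

From B3LYP-D3(BJ)/def2-SVP to B3LYP-D3(BJ)/def2-TZVP this step's barrier goes from 6.5 kcal/mol to 9.4 kcal/mol: by +2.9 kcal/mol.

Over 1,453 steps of the class, computed alike, that change has a median of +2.9 kcal/mol; its middle eight tenths run from +2.1 kcal/mol to +4.0 kcal/mol: this step lies inside that span.

Add the class's median to a barrier at B3LYP-D3(BJ)/def2-SVP: in eight of ten or more of these steps the sum lay within 1.1 kcal/mol of the barrier at B3LYP-D3(BJ)/def2-TZVP; on a next step of the class allow for as much.

For this step the sum is 9.4 kcal/mol and the barrier at B3LYP-D3(BJ)/def2-TZVP 9.4 kcal/mol: 0.0 kcal/mol apart, within the allowance.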